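On seeing the reaction `n1c(NCC#CC[CH:1]=[CH2:5])c2ncn([C@@H]3O[C@H](CO)[C@@H](O)[C@H]3O)c2nc1.C1CCCCC1[C:9]#[N+:6][O-:2]>>c1nc2c(ncnc2n1[C@H]1[C@H](O)[C@H](O)[C@H](O1)CO)NCC#CC[C@H:1]1[O:2][N:6]=[C:9]([CH2:5]1)C1CCCCC1`, the forecaster reasoned that the remote parts of the substrate could be set aside.

Read left to right, the step is a cycloaddition of a nitrile oxide to a terminal alkene.

The forecaster was given the structures, the bonds that change, the method and what was asked, and no number.

The substrate carries a terminal alkene at the end of a chain that also holds an alkyne and joins the amino group of a purine nucleoside. C1 and C5 are its two alkene carbons, and C5 is the terminal one. The cyclohexyl nitrile oxide bears its cyclohexyl group on C9, which is bonded to N6, and N6 is bonded to O2. Between the two molecules C5-C9 and C1-O2 form, C5-C1 becomes single, and C9-N6 drops to a double bond.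

The forecaster reasoned that the nucleoside, the purine and the alkyne lay too remote to affect the alkene electronically. It expected the alkene to behave like a simple unactivated olefin. The forecaster argued that the dipole must bend and that the alkene pi bond must be partly given up. It also expected contacts between the partners to be partly lost at the transition state, and it reasoned that this would raise the barrier a little. For the geometry, the forecaster expected C5-C9 to be the shorter contact, because the dipole carbon should attack the unsubstituted terminus. It reasoned that oxygen would bond at longer range and that the substituted C1 could hold developing positive character. C1-O2 should therefore be the longer of the pair.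

Now the calculation. Both geometries and energies were taken from OrbMol v2, which is a neural network potential. The potential was built to copy ωB97M-V with def2-TZVPD. A small network taught on related steps at the potential's target DFT level corrected geometries and energies alike. Gas-phase electronic energy is meant, counted from the two partners' complex.

For this pair of molecules the calculation returns a barrier of 17.9 kcal/mol. The blind forecast of 17.0 kcal/mol for the barrier lay 0.9 kcal/mol too low. For the step as a whole the figure is a -44.6 kcal/mol reaction energy, from one end of the path to the other. A single conformer and arrangement of the partners was followed, and a lower one is not ruled out.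

The geometry comes next, and the new ring offers the yardstick for it: it carries C5-C9 measuring 1.51 Å at the path's end and C1-O2 measuring 1.44 Å at the product end. GFN2-xTB supplied both the charges and the Wiberg bond orders. Among the bonds present in the reactants, the transition state has a bond order of 1.68 for C5-C1 in the transition structure, a bond order of 2.11 for C9-N6 and a bond order of 1.35 for N6-O2.

The new carbon-carbon bond appears there with a bond order of 0.27 for C5-C9 and C5-C9 measuring 2.18 Å in the transition state. The forecast of 2.25 Å for C5-C9 came out 0.07 Å too long.

The new carbon-oxygen bond appears with a bond order of 0.20 for C1-O2 and C1-O2 measuring 2.24 Å at the transition state. The forecast of 2.40 Å for C1-O2 lay 0.16 Å too long.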